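`O=c1o[cH:6][cH:5][cH:3][cH:7]1.CC(=O)/[CH:2]=[CH:9]/N(C)C`

The bonds to be made are C7-C2 and C6-C9, and you can read both off the reaction: `O=c1o[cH:6][cH:5][cH:3][cH:7]1.CC(=O)/[CH:2]=[CH:9]/N(C)C>>CC(=O)[C@@H:2]1[C@H:7]2C(=O)O[C@H:6]([CH:5]=[CH:3]2)[C@H:9]1N(C)C`. The step drawn here, read from left to right, is a Diels-Alder reaction of a 2-pyrone with an alkene. And the bonds to be broken? As drawn, none: what else changes is the order of bonds already there.

What are the two molecules? The left-hand one is a six-membered ring of five carbons and one oxygen, with a carbonyl group on the ring carbon next to that oxygen. Going round from the oxygen, you meet C6, C5, C3 and C7, and C7 closes back onto the carbonyl carbon; each of these four carbons bears one hydrogen. The right-hand molecule is an open chain with the double bond C2-C9. What sits at its two ends? C2 bears an acetyl group and one hydrogen, and C9 bears a dimethylamino group and one hydrogen.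

Which atom meets which? C7, the ring carbon beside the carbonyl carbon, bonds to C2, and C6, the ring carbon beside the ring oxygen, bonds to C9. In the chain, C2-C9 drops to a single bond. In the ring, C7-C3 and C5-C6 each drop to a single bond, and C3-C5 rises to a double bond.

What is new in the product? A six-membered ring of carbons alone: C7, C2, C9, C6, C5 and C3. The carbonyl carbon and the ring oxygen now span C7 and C6 as a bridge, and C7, C2, C9 and C6 are each drawn as a stereocentre with one hydrogen.

The two barriers told here count from the separated molecules; in this class two molecules meet at the saddle point; all at B3LYP-D3(BJ)/def2-SVP, geometries and harmonic frequencies too, as ideal gases at 298.15 K and 1 atm each. A free energy of activation holds more than the electronic barrier: the changes in zero-point energy and thermal enthalpy, and the entropy change times minus the temperature. This step has an electronic barrier of 21.5 kcal/mol; in free energy it stands at 37.4 kcal/mol: a correction of +15.9 kcal/mol. Taken alone the entropy term amounts to +15.4 kcal/mol; joining two freely moving molecules into one unit at the saddle point trades translation and rotation for vibration. 180 steps counted for the class: a median correction of +15.5 kcal/mol, four in five between +14.8 kcal/mol and +16.3 kcal/mol; this step's correction lies inside that range. For a further step of the class: its electronic barrier plus 15.5 kcal/mol, margin 0.8 kcal/mol: enough in at least four of five counted steps. 21.5 kcal/mol plus 15.5 kcal/mol makes 37.0 kcal/mol; computed: 37.4 kcal/mol; the gap, 0.4 kcal/mol, lies inside the margin.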